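`C[C@@H:9]1[C:4](c2ccc(Br)cc2)=[CH:7][CH2:6][S:2]1(=O)=O`

Start with what sits around the sulfur. S2 carries two oxygens and stands in a five-membered ring between C9 and C6. C9 carries a methyl group, while C6 is a plain methylene. C4, next door to C9, carries a bromophenyl group and is doubly bonded to C7, and C7 is bonded to C6. The whole step as drawn is `C[C@@H:9]1[C:4](c2ccc(Br)cc2)=[CH:7][CH2:6][S:2]1(=O)=O>>C/[CH:9]=[C:4](/c1ccc(Br)cc1)[CH:7]=[CH2:6].O=[S:2]=O`.

The step drawn here, read from left to right, is a cheletropic loss of sulfur dioxide from a 3-sulfolene to a diene.

Reading the two sides, C9-S2 and C6-S2 break and S2 leaves with both oxygens. C9-C4 and C7-C6 each rise to a double bond, and C4-C7 drops to a single bond.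

How hard should that be? The forecaster reasoned that the methyl group on C9 would slightly weaken the neighbouring C9-S2 bond. It reasoned that the aryl group on C4 would conjugate with the new C9-C4 double bond and would ease both the transition state and the product. The forecaster assumed that the unsubstituted parent would need only mild heating, so it expected a barrier moderately below that one.

The balance of the step was a separate question. The forecaster reasoned that two carbon-sulfur sigma bonds would be traded for one extra pi bond and for stronger sulfur-oxygen bonds in free sulfur dioxide. It concluded that the conjugated, aryl-bearing diene would tip the step toward slightly exothermic.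

Now the height of the climb. Energies are given in electronic energy at ωB97M-V/def2-TZVP//B3LYP-D3(BJ)/def2-SVP in the gas phase, unless something else is named, and a barrier is counted from the reactant at its lowest located minimum. The calculation arrives at a barrier in electronic energy above the reactant at its lowest located minimum at ωB97M-V/def2-TZVP//B3LYP-D3(BJ)/def2-SVP in the gas phase that comes to 37.5 kcal/mol. The blind forecast of 33.0 kcal/mol for the barrier in electronic energy above the reactant at its lowest located minimum at ωB97M-V/def2-TZVP//B3LYP-D3(BJ)/def2-SVP in the gas phase was 4.5 kcal/mol too low.

The count can also start from where the path itself begins. Taken from there, the climb comes to a barrier in electronic energy above the minimum at the reactant end of the path at ωB97M-V/def2-TZVP//B3LYP-D3(BJ)/def2-SVP in the gas phase that comes to 37.4 kcal/mol.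

Next, keep the structures and swap the method. The barrier in electronic energy above the reactant at its lowest located minimum in the gas phase, always with the saddle point and the minima on both sides as optimised at B3LYP-D3(BJ)/def2-SVP, comes to 23.4 kcal/mol at B3LYP-D3(BJ)/def2-SVP, 25.9 kcal/mol at B3LYP-D3(BJ)/6-31G(d), 35.4 kcal/mol at M06-2X/def2-TZVP, 32.6 kcal/mol at ωB97X-D/def2-SVP and 37.5 kcal/mol at ωB97M-V/def2-TZVP. With the basis set swapped and the functional kept, set against B3LYP-D3(BJ)/def2-SVP, B3LYP-D3(BJ)/6-31G(d)//B3LYP-D3(BJ)/def2-SVP raises the barrier, counted from the reactant at its lowest located minimum, by 2.5 kcal/mol, both in electronic energy in the gas phase. With the functional swapped and the basis set kept, set against B3LYP-D3(BJ)/def2-SVP, ωB97X-D/def2-SVP//B3LYP-D3(BJ)/def2-SVP raises the barrier, counted from the reactant at its lowest located minimum, by 9.1 kcal/mol, both in electronic energy in the gas phase. With both swapped, set against B3LYP-D3(BJ)/def2-SVP, M06-2X/def2-TZVP//B3LYP-D3(BJ)/def2-SVP raises the barrier, counted from the reactant at its lowest located minimum, by 12.0 kcal/mol, both in electronic energy in the gas phase.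

That leaves the place where the step ends up. The path closes with a reaction energy of 15.3 kcal/mol in electronic energy between the minima at the two ends of the path at ωB97M-V/def2-TZVP//B3LYP-D3(BJ)/def2-SVP in the gas phase. The geometry's own method has a reaction energy of 3.2 kcal/mol in electronic energy between the minima at the two ends of the path at B3LYP-D3(BJ)/def2-SVP in the gas phase. The separated products show a reaction energy of 19.5 kcal/mol in electronic energy between the separate, relaxed molecules of the two sides at ωB97M-V/def2-TZVP//B3LYP-D3(BJ)/def2-SVP in the gas phase. The blind forecast of -3.0 kcal/mol for the reaction energy in electronic energy between the separate, relaxed molecules of the two sides at ωB97M-V/def2-TZVP//B3LYP-D3(BJ)/def2-SVP in the gas phase was 22.5 kcal/mol too low.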